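Every bond survives this step, and the ring bearing its methoxy and cyclopentyloxy groups, the amide link and the pyridine ring stay joined alike in both forms: `COc1cc[c:4]([C:3]([N:1]([CH3:2])[c:5]2ccccn2)=[O:6])cc1OC1CCCC1`. The moving part is C3-N1. What happens here is a rotation about the carbon-nitrogen bond in an N-aryl amide. Carbonyl carbon C3 carries O6 and the ring at C4, while N1 carries methyl C2 and the pyridine ring through C5. Both geometries and energies stem from the neural network potential OrbMol v2.

The forecaster took C3-N1 for the partial double bond of a tertiary amide and reasoned that turning it broke the overlap of the nitrogen lone pair with the carbonyl. The pyridine ring on N1 was read as electron-withdrawing and already competing for that lone pair, and the alkoxy groups on the aroyl ring as donors feeding the carbonyl and weakening the amide resonance further (mistakenly for the meta cyclopentyloxy group, as only the para methoxy is conjugated with the carbonyl); together with crowding in the planar start, these pointed to a barrier below that of a simple dialkyl amide. The saddle was placed where the lone pair lay roughly in the carbonyl plane. The starting form was read with methyl C2 beside O6 and the pyridine ring facing the aroyl ring, an arrangement thought to be favoured for avoiding repulsion between the carbonyl oxygen and the electrons of the twisted ring. In the end form, with C5 beside O6, the pyridine ring was pictured staying almost coplanar, its ring nitrogen turned away and a ring hydrogen in weak contact with the oxygen, while the methyl crowded the aroyl ring, and only a mild penalty was foreseen. At the saddle, the axis was taken to lose its double-bond character and stretch toward a single bond to a pyramidal nitrogen.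

Gas-phase electronic energy is meant, measured from the starting form. The path begins with a climb of 9.0 kcal/mol to the saddle point. One initial conformer stands behind the barrier. On the barrier the forecaster offered 14.0 kcal/mol, which is 5.0 kcal/mol too high. The end lies 2.5 kcal/mol above the start, leaving a return barrier of 6.5 kcal/mol. The guess of 1.5 kcal/mol for the end minus the start turned out 1.0 kcal/mol too low. The potential mimics ωB97M-V/def2-TZVPD. The side of O6 is held by C2 in the form it leaves and by C5 in the form it reaches. The dihedral angle O6-C3-N1-C2 is about 10° in the form it leaves, 75° at the saddle point and about 150° in the form it reaches. At the saddle point both groups on N1 lean toward O6, one on each face of the carbonyl plane. At the saddle point C3-N1 is 1.44 Å; it is 1.38 Å in the form it leaves and 1.39 Å in the form it reaches. The guess of 1.44 Å for the axis at the transition state met the computed value. The sum of the three bond angles at N1 is 359° in the form it leaves, about 350° at the transition state and 359° in the form it reaches. C3-O6 passes from 1.22 Å through 1.20 Å at the saddle to 1.21 Å. A turn about C4-C3 comes with the motion, and a turn about N1-C5 comes with the motion. Just one of the two paths over the top was calculated.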